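Student: What changes in this step, atom by atom, and what number goes with it?

Tutor: Start with the groups as the drawing has them, in `COC(OC)[C:6]#[N+:7][CH-:2][C:3](OC)=[O:1]>>COC(OC)[c:6]1[o:1][c:3](OC)[cH:2][n:7]1`.

The step drawn here, read from left to right, is a ring closure of a C-acyl nitrile ylide to an oxazole.

The molecule on the left is an open chain with the two reacting atoms toward its ends. One is C6, which bears a dimethoxymethyl group. The other is O1, the carbonyl oxygen of an ester group whose carbonyl carbon is C3 and whose methoxy group also sits on C3. Between these two ends lies the ylide core: C6 is triple-bonded to N7, which carries the formal plus charge, and N7 is bonded to C2, which carries one hydrogen and the formal minus charge. C2 is bonded to C3, which joins the core to the ester group. The molecule on the right is an oxazole with no formal charges. Its ring has five members. C6-O1 is the new bond, and it closes the ring. No bond breaks outright. C3-O1 drops to a single bond, and C2-C3 rises to a double bond. C6-N7, a triple bond on the left, is drawn as a double bond in the ring. O1, the carbonyl oxygen on the left, is the ring oxygen on the right, between C6 and C3.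

Energies, geometries and harmonic frequencies alike come from B3LYP-D3(BJ)/def2-SVP, gas phase; in this class one molecule becomes another; for both reaction energies the reactant side's energy is taken off the product side's: a difference between the reactant and the product, each at its lowest located minimum. This step's reaction energy: -20.6 kcal/mol in electronic energy, -18.8 kcal/mol with zero-point energy; the correction is +1.8 kcal/mol. Zero-point energy is what vibrations hold even at absolute zero, and the correction is its change from the reactant side to the product side; the number of molecules stays the same, so no free motion is traded for vibration: the correction comes from vibrations that have grown stiffer or softer. Class aside, over 17,607 computed steps in which one molecule becomes another, none larger than 26 non-hydrogen atoms, the corrections have their median at 0.0 kcal/mol; -0.9 kcal/mol to +1.9 kcal/mol holds four in five; for a step whose class is not counted, that gives the rule by the count of molecules: the electronic reaction energy as it stands, margin 1.9 kcal/mol. Counting this class alone, 54 steps give a median correction of +2.2 kcal/mol, four in five between +1.8 kcal/mol and +2.5 kcal/mol; this step lies at the lower end of that range. To estimate the reaction energy with zero-point energy of a further step of this class, add 2.2 kcal/mol to its electronic reaction energy and allow a margin of 0.4 kcal/mol (how far that range reaches from its median: at least four in five of the counted steps stay within that margin); such a margin covers the correction alone and says nothing of how accurate either reaction energy is. This step by the count of molecules: -20.6 kcal/mol unchanged, against -18.8 kcal/mol from the calculation, a gap of 1.8 kcal/mol, inside the count's margin of 1.9 kcal/mol. The class's rule on this step: -20.6 kcal/mol plus 2.2 kcal/mol gives -18.4 kcal/mol, which lies 0.4 kcal/mol from the computed -18.8 kcal/mol, inside the class's margin of 0.4 kcal/mol; of the two the class's rule lands nearer.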